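`Clc1ccc[n:8]c1.C[C:6]1(C(F)(F)F)[O:5][O:2]1`

The bonds to make and break are N8-O5, O5-O2 and O5-C6, all three at the oxygen O5, in this reaction: `Clc1ccc[n:8]c1.C[C:6]1(C(F)(F)F)[O:5][O:2]1>>Clc1ccc[n+:8]([O-:5])c1.C[C:6](C(F)(F)F)=[O:2]`. The step drawn here, read from left to right, is an oxidation of a pyridine at nitrogen to its N-oxide by a dioxirane. One molecule is a six-membered ring of five carbons and the nitrogen N8. N8 has two ring carbons as neighbours and carries no hydrogen and no charge. A chlorine stands on a ring carbon, with one other ring carbon between it and N8. The other molecule is a three-membered ring of C6, O5 and O2, in which the two oxygens are joined to each other and each is joined to C6. C6 also carries a methyl group and a trifluoromethyl group, whose carbon bears three fluorines. Neither oxygen carries anything beyond its two ring bonds. The atom that changes partners is O5. N8-O5 forms, O5-O2 breaks and O5-C6 breaks, which opens the three-membered ring. O2-C6 rises to a double bond. In the products, N8 bears O5 and a formal positive charge, and O5 bears a formal negative charge. C6 is now the carbon of a ketone, bearing O2 and its methyl and trifluoromethyl groups. Gas phase, electronic energies, barriers from the separated molecules; the geometries come from B3LYP-D3(BJ)/def2-SVP. +11.5 kcal/mol: by so much this step's barrier moves from B3LYP-D3(BJ)/def2-SVP, 3.4 kcal/mol, to ωB97M-V/def2-TZVP, 14.9 kcal/mol. Computed alike, 33 steps of its class show a median move of +11.1 kcal/mol; between +10.6 kcal/mol and +11.9 kcal/mol fall eight of ten moves: this step lies inside that span. The class's median added to the barrier at B3LYP-D3(BJ)/def2-SVP estimates the barrier at ωB97M-V/def2-TZVP for a next step computed alike, 0.8 kcal/mol being the allowance: it held in eight of ten or more of these steps. This step's own barriers, 3.4 kcal/mol at B3LYP-D3(BJ)/def2-SVP and 14.9 kcal/mol at ωB97M-V/def2-TZVP, differ by 11.5 kcal/mol; adding the median gives 14.5 kcal/mol and leaves 0.4 kcal/mol: within the allowance. This step is itself among the 33 steps counted.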